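On the ring of `C[c:11]1[n:2][cH:6][cH:3][n:4][n:10]1`, C11 carries a methyl group and stands between the nitrogens N2 and N10, while C3 carries a hydrogen and stands between N4 and C6. The alkene `[CH2:1]=[C:5](C)C(C)C` has a methylene end, C1, and at its other end C5, which bears a methyl group and an isopropyl group. The reaction as drawn is `C[c:11]1[n:2][cH:6][cH:3][n:4][n:10]1.CC(C)[C:5](C)=[CH2:1]>>CC(C)[C@:5]1(C)[C@@:11]2(C)[N:2]=[CH:6][C@H:3]([N:4]=[N:10]2)[CH2:1]1`.

As drawn, from left to right, this step is a Diels-Alder reaction of an azine with an alkene.

Two bonds form: C11-C5 and C3-C1. In the drawn adduct, N10-N4 and N2-C6 are double bonds, C1-C5 has dropped from a double to a single bond, and the former ring now spans a bridge.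

What should one expect from these structures? The forecaster reasoned that C1 would be the more nucleophilic and the more open end of the alkene. It expected C3-C1 to change before C11-C5. It reasoned that C11-C5 would lag because it joins two carbons that both become quaternary. The forecaster reasoned that one bond running ahead of the other would still average to a central transition state. It expected a single stage with one transition state and no intermediate. The forecaster argued that the ring would give up its stabilisation while a bicyclic adduct was built, and that the contact at C11-C5 would add to the barrier.

Now the path itself, from the reactant end. Energies are given in electronic energy at B3LYP-D3(BJ)/def2-SVP in the gas phase, unless something else is named, and a barrier is counted from the complex of the two partners. Bond orders are Wiberg bond orders in the IAO basis.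

Where do the atoms of C11-C5 and C3-C1 stand on the way up? 23% into the stretch of the path in which the bonds change, the electronic energy at B3LYP-D3(BJ)/def2-SVP in the gas phase stands at 18.8 kcal/mol above the complex of the two partners; C11-C5 is 2.61 Å long (bond order 0.10), C3-C1 is 2.33 Å long (0.16).

Where does the transition state lie? The transition state lies at 50% of the stretch of the path in which the bonds change. As to position, the blind forecast that the transition state would be central holds: the two forming bonds have made 43% of their change in bond order at the transition state, on average: by that measure (under 40% early, over 60% late) it is central; where it lies on the way, in per cent of the stretch, is another measure.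

How high is that transition state? The calculation finds a barrier of 29.2 kcal/mol in electronic energy above the complex of the two partners at ωB97M-V/def2-TZVP//B3LYP-D3(BJ)/def2-SVP in the gas phase. The path itself has a barrier of 26.4 kcal/mol in electronic energy above the complex of the two partners at B3LYP-D3(BJ)/def2-SVP in the gas phase. The blind forecast of 28.0 kcal/mol for the barrier in electronic energy above the complex of the two partners at B3LYP-D3(BJ)/def2-SVP in the gas phase lies 1.6 kcal/mol over the calculated value and counts as a hit.

Do C11-C5 and C3-C1 change together or one after the other? C11-C5 reaches half of its change at 63% of the stretch of the path in which the bonds change, and C3-C1 reaches half of its change at 49% of that stretch. The blind forecast that C3-C1 would change before C11-C5 along the path has the numbers leaning in its favour: they put C3-C1 ahead, though not by enough on every measure for a firm call.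

How many stages does the path have? The forecast that the path would run in one stage holds: the path runs in one stage.

Then look again at C11-C5 and C3-C1, on the far side of the transition state. 97% into the stretch of the path in which the bonds change, the electronic energy at B3LYP-D3(BJ)/def2-SVP in the gas phase stands at 6.0 kcal/mol above the complex of the two partners; C11-C5 is 1.81 Å long (bond order 0.81), C3-C1 is 1.58 Å long (0.93).

At 97% of that stretch the path is not yet at its end: the energy there lies 7.5 kcal/mol above the minimum at the product end of the path. The step has a reaction energy in electronic energy between the minima at the two ends of the path at B3LYP-D3(BJ)/def2-SVP in the gas phase that comes to -1.5 kcal/mol. With the geometries unchanged, a better level, ωB97M-V/def2-TZVP, gives this step a reaction energy of -7.9 kcal/mol.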